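I begin with the drawing: `[CH2:1]=[CH:9]COc1c(c(cc([c:5]1)/C=C1/C(=O)N=C(c2ccc(C)cc2)S1)Br)O>>N1C(/C(SC=1c1ccc(cc1)C)=C/c1cc(c(c2[c:5]1[C@H:9](CO2)[CH2:1])O)Br)=O`. I look at C5. It is a ring carbon with no hydrogen and no substituent, and the open valence sits there. I check its two ring neighbours. One carries the oxygen of the allyl ether. The other carries the methine carbon that links the ring to the sulfur-containing ring. I look at the allyl group next. C9 is its inner alkene carbon, joined to the methylene next to the oxygen. C1 is the terminal methylene. The hydroxyl group and the bromine stand further round the ring, away from C5.

Now the bonds. C9-C5 forms. C1-C9 becomes single. In the product C1 is a methylene with an open valence. I count the new ring, going round from the oxygen, and I get five atoms. The drawing shows a five-membered ring closure by an aryl radical on an allyl group.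

I have two questions on the geometry. How long is the forming bond at the saddle point? How much has the alkene bond stretched there? I take the forming bond now. The calculation returns a C9-C5 length of 2.30 Å at the saddle point, beside C9-C5 of length 1.53 Å at the path's end. I turn to the alkene bond and write down C1-C9 measuring 1.32 Å in the path's first minimum, C1-C9 measuring 1.35 Å at the saddle and C1-C9 measuring 1.48 Å at the product end.

I need energies now, and I fix their meaning: barriers count from the reactant-side minimum, as gas-phase free energy (1 atm, 298 K, low modes treated after Grimme). The structures and energies are those of a neural network potential, OrbMol v2. How high is the barrier? I find a barrier that comes to 4.2 kcal/mol. Where does the step finish? The calculation closes it with a reaction energy of -30.0 kcal/mol from the first minimum to the last. The path started from one starting conformer. The potential mimics ωB97M-V/def2-TZVPD.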